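Which groups sit on the reacting atoms? In `C/[N+:9]([O-:6])=[CH:5]/c1ccccc1F`, C5 carries one hydrogen and a phenyl ring, and fluorine stands on the ring carbon next to the one bonded to C5. N9 bears a methyl group and O6, with a formal positive charge on N9 and a formal negative charge on O6. In `C1CC1[C:1]#[CH:4]`, C1 carries a cyclopropyl ring and C4 carries one hydrogen.

What is drawn to happen? The full reaction is `C/[N+:9]([O-:6])=[CH:5]/c1ccccc1F.C1CC1[C:1]#[CH:4]>>C[N:9]1[O:6][CH:4]=[C:1](C2CC2)[C@H:5]1c1ccccc1F`. Two bonds form, C5-C1 and O6-C4. C5-N9 drops to a single bond, and C1-C4 drops to a double bond. The product has a ring of five atoms. As drawn, from left to right, this step is a 1,3-dipolar cycloaddition of a nitrone to an alkyne.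

How hard should this be? The forecaster reasoned that the alkyne would have to bend at both carbons. It reasoned that the nitrone would have to give up its conjugation with the aryl ring. The forecaster judged the cyclopropyl group a mild donor and the fluorinated ring weakly withdrawing, with neither strongly activating. Distortion should therefore carry a real cost.

How much energy should the step give back? The forecaster expected a strongly exothermic step, since a carbon-carbon triple bond and a carbon-nitrogen double bond give way to two new sigma bonds and a ring double bond. The lost nitrone conjugation and the new ring should temper this somewhat.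

How high does the climb come out? The setting, unless another is named: electronic energy, ωB97M-V/def2-TZVP//B3LYP-D3(BJ)/def2-SVP, the gas phase, with a barrier measured from the separated molecules. The calculation gives a barrier of 15.9 kcal/mol in electronic energy above the separated molecules at ωB97M-V/def2-TZVP//B3LYP-D3(BJ)/def2-SVP in the gas phase. The blind forecast of 18.0 kcal/mol for the barrier in electronic energy above the separated molecules at ωB97M-V/def2-TZVP//B3LYP-D3(BJ)/def2-SVP in the gas phase proved 2.1 kcal/mol too high.

What do other methods make of the same structures? With the saddle point and the minima on both sides kept as optimised at B3LYP-D3(BJ)/def2-SVP, the barrier in electronic energy above the separated molecules in the gas phase comes to 11.5 kcal/mol at B3LYP-D3(BJ)/def2-SVP, 10.9 kcal/mol at B3LYP-D3(BJ)/6-31G(d), 13.0 kcal/mol at M06-2X/6-31G(d), 17.2 kcal/mol at ωB97X-D/6-311+G(d,p) and 15.9 kcal/mol at ωB97M-V/def2-TZVP. Set against B3LYP-D3(BJ)/def2-SVP, B3LYP-D3(BJ)/6-31G(d)//B3LYP-D3(BJ)/def2-SVP moves the barrier, counted from the separated molecules, by 0.6 kcal/mol: the two values count as about the same; both barriers are in electronic energy in the gas phase. Next, set against B3LYP-D3(BJ)/def2-SVP, M06-2X/6-31G(d)//B3LYP-D3(BJ)/def2-SVP raises the barrier, counted from the separated molecules, by 1.5 kcal/mol; both barriers are in electronic energy in the gas phase. Then, set against B3LYP-D3(BJ)/def2-SVP, ωB97X-D/6-311+G(d,p)//B3LYP-D3(BJ)/def2-SVP raises the barrier, counted from the separated molecules, by 5.7 kcal/mol; both barriers are in electronic energy in the gas phase.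

Where does the step lead? The path ends with a reaction energy of -40.4 kcal/mol in electronic energy between the minima at the two ends of the path at ωB97M-V/def2-TZVP//B3LYP-D3(BJ)/def2-SVP in the gas phase. The same path shows a reaction energy of -35.6 kcal/mol in electronic energy between the minima at the two ends of the path at B3LYP-D3(BJ)/def2-SVP in the gas phase. The calculation also holds a reaction energy of -46.4 kcal/mol in electronic energy between the separate, relaxed molecules of the two sides at ωB97M-V/def2-TZVP//B3LYP-D3(BJ)/def2-SVP in the gas phase. The blind forecast of -38.0 kcal/mol for the reaction energy in electronic energy between the separate, relaxed molecules of the two sides at ωB97M-V/def2-TZVP//B3LYP-D3(BJ)/def2-SVP in the gas phase proved 8.4 kcal/mol too high.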